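Start with the groups on the reacting atoms in the drawing: `CC[N+:9](=[CH2:7])[O-:5].C/[N:8]=[CH:2]/CC(F)F>>CC[N:9]1[CH2:7][N:8](C)[C@@H:2](CC(F)F)[O:5]1`. The step drawn here, read from left to right, is a 1,3-dipolar cycloaddition of a nitrone to an imine. The nitrone, `[CH2:7]=[N+:9]([O-:5])CC`, has an ethyl group on its nitrogen, N9, which carries the formal plus charge. O5, also on N9, carries the formal minus charge, and C7 is a methylene carbon double-bonded to N9. The imine, `C/[N:8]=[CH:2]/CC(F)F`, has a methyl group on N8. Its carbon, C2, bears one hydrogen and a methylene that leads on to a carbon with two fluorine atoms and one hydrogen. The product side holds one molecule, `CC[N:9]1[CH2:7][N:8](C)[C@@H:2](CC(F)F)[O:5]1`: a saturated ring of five atoms, in the order N9, C7, N8, C2, O5, with no formal charges. Two bonds are new: C7-N8 forms, joining the methylene carbon to the imine nitrogen, and O5-C2 forms, joining the oxygen to the imine carbon. The C7-N9 double bond drops to a single bond, and the N8-C2 double bond drops to a single bond. C7 now stands between two nitrogens as a ring methylene, and C2 carries O5, N8, its hydrogen and its fluorinated chain. As drawn, C2 is a stereocentre with a defined configuration. Both levels are run on one set of geometries, from B3LYP-D3(BJ)/def2-SVP; electronic energies in the gas phase are used throughout; each reaction energy is taken between the separate, relaxed molecules of the two sides. The reaction energy of this step is -24.9 kcal/mol at B3LYP-D3(BJ)/def2-SVP, -16.4 kcal/mol at B3LYP-D3(BJ)/def2-TZVP: the reaction energy shifts by +8.5 kcal/mol. Among the 73 steps counted for this class, shifts run from +6.9 kcal/mol to +9.6 kcal/mol in eight cases of ten, with a median of +7.7 kcal/mol; among those counted, this step lies inside that span. On a further step of the class, the estimate of the reaction energy at B3LYP-D3(BJ)/def2-TZVP is the value at B3LYP-D3(BJ)/def2-SVP plus 7.7 kcal/mol, allowing 1.9 kcal/mol, that span's farthest reach from its median; it is the shift's spread that the margin measures: how near either level comes to the true value is another matter. Worked on this step, -24.9 kcal/mol plus 7.7 kcal/mol makes -17.2 kcal/mol; the calculation at B3LYP-D3(BJ)/def2-TZVP has -16.4 kcal/mol; the two values lie 0.8 kcal/mol apart, inside the margin. B3LYP-D3(BJ)/def2-TZVP puts this step's reaction energy too high: on the same geometries ωB97M-V/def2-TZVP gives -27.6 kcal/mol.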